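How high is the barrier when a copper complex takes up an aryl iodide? The case under discussion is this one: `[O-]c1on[s+]c1-c1cc[c:1]([I:2])cc1.[Cu:4]<-1(<-[n]2c(-c3cc(cc[n]13)C(C)(C)C)cc(C(C)(C)C)cc2)[N:3]1CCCC1=O>>[Cu:4]<-1([c:1]2ccc(-c3[s+]noc3[O-])cc2)(<-[n]2ccc(cc2-c2[n]1ccc(C(C)(C)C)c2)C(C)(C)C)([N:3]1CCCC1=O)[I:2]`. The origin of structures and energies is OrbMol v2, which is a neural network potential. In the drawing, I2 sits on C1 of a benzene ring, and that ring also carries a ring of sulfur, nitrogen, oxygen and carbon atoms, with a further oxygen attached outside it. In the starting complex Cu4 holds di-tert-butylbipyridine and a deprotonated pyrrolidinone. The pyridine rings of the bipyridine are joined directly, each bears a tert-butyl group, and the pyrrolidinone has its carbonyl carbon next to N3. An arrow in the drawing is a bond whose two electrons come from the ligand; both pyridine nitrogens are attached to Cu4 in that manner, while N3 is attached by an ordinary bond. The step is the cleavage of an aryl-halogen bond at a neutral copper complex, an oxidative addition. As the drawing has it, Cu4-C1 and Cu4-I2 form while C1-I2 breaks. The bipyridine and N3 stay on Cu4 in the end form, and the ring of sulfur, nitrogen and oxygen stays on the benzene ring.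

The drawing leaves several matters open. Do the two drawn molecules begin as separate partners? The two molecules lie together as one complex at the start. Where does the aryl iodide stand in that complex? The aryl halide is not yet bound to Cu4 at the start, and its approach is part of the climb. Which spin state applies? The complex was taken as a singlet throughout.

How far has C1-I2 stretched at the transition state? C1-I2 passes from 2.09 Å before the step to 2.45 Å at the saddle point and to 3.04 Å after the step. Has Cu4 already reached C1 and I2 there? Cu4-C1 runs from 2.02 Å at the transition state to 1.90 Å after the step, and Cu4-I2 is 2.52 Å at the saddle and 2.49 Å after the step. What happens to the angles at Cu4? The angle C1-Cu4-I2 is 64° at the saddle and 86° after the step, while the angle N3-Cu4-C1 moves from 91° at the saddle to 83° after the step. Does the bond from Cu4 to N3 respond as well? Cu4-N3 is 1.97 Å at the saddle and 1.89 Å after the step.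

The energies remain. OrbMol v2 was fitted to ωB97M-V/def2-TZVPD; a small network taught at this level on similar steps corrected the electronic energies. Zero-point energy is left out of the electronic energies. The measure is gas-phase electronic energy, from the first minimum. This step carries a 30.9 kcal/mol barrier. The barrier is counted from one conformer and arrangement of the partners, and a lower one is not ruled out. Counted from the start, the final form is 24.9 kcal/mol higher, and the complex in that final form faces a barrier that comes to 6.0 kcal/mol for the way back. At the end of this step one nitrogen of the chelating ligand is held only loosely by copper.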